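`C[C@H:1]([CH:8]=O)[CH2:5][OH:9]`

The ring of atoms in which the bonds change has six members at the saddle point of this step, running H8, C8, C1, C5, O9, H9 and back to H8: `C[C@H:1]([CH:8]=O)[CH2:5][OH:9]>>C[CH:1]=[C:8]=O.[O:9]=[CH2:5].[H][H]`. The bonds that change in this step: a hydrogen-hydrogen bond forms, a carbon-carbon bond breaks, a carbon-hydrogen bond breaks, a hydrogen-oxygen bond breaks, a carbon-carbon single bond becomes a double bond and a carbon-oxygen single bond becomes a double bond; the members of its class, steps that start from one molecule, drawn from two public data sets and recomputed here, share this pattern. The sorting looks at the changing bonds and at which of them share an atom, at nothing beyond in the molecule; the members hold up to 8 non-hydrogen atoms. The reactant `C[C@H:1]([CH:8]=O)[CH2:5][OH:9]` is one open-chain molecule, an aldehyde that also carries a primary alcohol group. C1 is its stereocentre, and besides its bonds to C8 and C5 it bears a methyl group and one hydrogen. C8 is the aldehyde carbon, bonded to the carbonyl oxygen and to H8. C5 is a methylene carbon bonded to the hydroxyl oxygen O9, and H9 is the hydroxyl hydrogen. Three molecules come out of this one. C8-H8 and O9-H9 break, and H9-H8 forms as the new bond of dihydrogen, `[H][H]`. C1-C5 breaks, and the carbon chain comes apart there. C1-C8 rises to a double bond, which gives methylketene, `C[CH:1]=[C:8]=O`, with C8 doubly bonded to both C1 and its oxygen. C5-O9 rises to a double bond, which gives formaldehyde, `[CH2:5]=[O:9]`, with C5 bearing its two hydrogens. The two barriers are taken from the minimum at the reactant end of the path; one level serves throughout, B3LYP-D3(BJ)/def2-SVP in the gas phase, for geometries and harmonic frequencies too; in this class one molecule passes through the saddle point. At absolute zero the vibrations still hold energy, the zero-point energy; its change up to the saddle point corrects the electronic barrier. The electronic barrier of this step, 76.7 kcal/mol, becomes 70.0 kcal/mol with zero-point energy: the correction amounts to -6.7 kcal/mol. -7.3 kcal/mol is the median correction over 41 of the class's steps, and -8.4 kcal/mol to -6.2 kcal/mol holds four in five of them; the step told here lies inside that range. On a further step of the class take 7.3 kcal/mol off the electronic barrier and keep a margin of 1.1 kcal/mol: that held in at least four of five counted steps. Tried on this step: 76.7 kcal/mol with 7.3 kcal/mol taken off comes to 69.4 kcal/mol; the calculation gives 70.0 kcal/mol: 0.6 kcal/mol off, inside the margin. On the same geometries the more reliable ωB97M-V/def2-TZVP gives this step an electronic barrier of 86.2 kcal/mol.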